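The bonds to be made and broken can be read from the drawn reaction, `COC(=O)[c:2]1c(=O)o[cH:7][cH:1][cH:6]1.CS/[CH:8]=[CH:9]/C>>COC(=O)[C@@:2]12C(=O)O[C@@H:7]([CH:1]=[CH:6]1)[C@H:9](C)[C@H:8]2SC`. Two bonds form, C2-C8 and C7-C9, and no bond breaks; the other four bonds that take part, C6-C1, C2-C6, C1-C7 and C8-C9, only change their order.

Start with the ring partner, `COC(=O)[c:2]1[cH:6][cH:1][cH:7]oc1=O`. It is a six-membered ring closed by one oxygen atom, and the ring carbonyl carbon stands between that oxygen and C2. C2 carries the ester group and is bonded to the ring carbonyl carbon and to C6. C7 carries a hydrogen and is bonded to the ring oxygen and to C1. Drawn with localised double bonds, the ring holds one between C2 and C6 and one between C1 and C7, and the single bond C6-C1 joins these two. So C2, C6, C1 and C7 make up a four-carbon diene, and its two ends, C2 and C7, are the atoms that take the new bonds.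

The other partner, `C/[CH:9]=[CH:8]/SC`, offers the double bond C8-C9. C8 carries the methylthio group and C9 the methyl group, drawn on opposite sides of that double bond. The labels fix how the two partners meet: C8, with its sulfur, joins C2, the ring carbon with the ester group, and C9, with its methyl group, joins C7, the ring carbon next to oxygen.

The product, `COC(=O)[C@:2]12[CH:6]=[CH:1][C@H:7](OC1=O)[C@H:9](C)[C@H:8]2SC`, is a bridged lactone. C2 and C7 are its bridgeheads, and three two-atom bridges link them: C6 and C1, the carbonyl carbon and the ring oxygen, and C8 and C9. Three six-membered rings run through this skeleton. C6-C1 rises to a double bond, the lone carbon-carbon double bond of the product. C2 now has four carbon neighbours, and C2, C7, C8 and C9 are all stereocentres as drawn.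

Energies are electronic, at B3LYP-D3(BJ)/def2-SVP; the barrier is counted from the complex of the two partners; each number in a solvent rests on single points at the gas-phase geometries and is set against the gas phase; 0.5 kcal/mol or less counts as about the same. For this addition the calculation gives a barrier of 21.2 kcal/mol in the gas phase. In acetonitrile the conductor-like model lowers the barrier by 3.3 kcal/mol and SMD lowers it by 3.3 kcal/mol. In toluene the conductor-like model lowers the barrier by 1.7 kcal/mol and SMD lowers it by 1.6 kcal/mol. In the conductor-like model the barrier comes out 1.6 kcal/mol lower in acetonitrile than in toluene. By charge is meant the IAO charge. The labelled atoms are, as drawn, the ring carbons C2, C6, C1 and C7 and the alkene carbons C8 and C9; C2-C8 and C7-C9 form at them, C6-C1 rises to a double bond, and C2-C6, C1-C7 and C8-C9 each drops to a single bond. At the transition state the labelled atoms bear about as much charge, signs aside, as at the reactant end of the path. Take 100 steps computed alike whose labelled atoms bear about as much charge, signs aside, at the transition state: acetonitrile in the conductor-like model lowers the barrier in 47 of them, leaves it about the same in 35 and raises it in 18; this step is among the 47 with the lower barrier; in SMD acetonitrile lowers this step's barrier.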